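`Fc1ccccc1[CH2:7][OH:1].CC(C)[CH:5]=[O:6]>>Fc1ccccc1[CH:7]=[O:1].CC(C)[CH2:5][OH:6]`

`N#Cc1cccc([CH2:7][OH:1])c1.CC(C)[CH:5]=[O:6]>>N#Cc1cccc([CH:7]=[O:1])c1.CC(C)[CH2:5][OH:6]`

Read from left to right, both reactions drawn here are of one class: each is an uncatalysed transfer of two hydrogens from an alcohol to a carbonyl group.

The single change between the two structures is the aryl group on C7: a fluorine-bearing ring in the 2-fluorophenyl member, a cyano-bearing ring in the 3-cyanophenyl member. In each member the reactant alcohol is a primary benzylic alcohol. Its carbon C7 bears the aryl ring, O1, H7 and a second hydrogen, and O1 bears H1. The partner in both members is the same aldehyde, whose carbonyl carbon C5 carries an isopropyl group and a hydrogen and is doubly bonded to O6.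

Two bonds break and two form, alike in both members. H7-C7 breaks and H7-C5 forms; O1-H1 breaks and H1-O6 forms. C7-O1 rises to a double bond, and C5-O6 drops to a single bond.

The varied aryl group is bonded directly to C7, one of the atoms whose bonds change. In the 2-fluorophenyl member the fluorine stands on the ring carbon adjacent to the one bearing C7. In the 3-cyanophenyl member one ring carbon lies between the carbon bearing C7 and the carbon bearing the cyano group. The ring and its substituent keep all their bonds as drawn.

Each member gives an aromatic aldehyde with C7 as its carbonyl carbon and O1 as its carbonyl oxygen, carrying the aryl ring of its alcohol. Both members also give one primary alcohol, in which C5 bears the isopropyl group, the former H7 and the original hydrogen, and O6 bears the former H1.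

At 1.0 kcal/mol or less a gap counts as too close to call; for either member a barrier is the height above the separated molecules; the geometries come from the gas phase for both media; the barriers are given in electronic energy, all of them at B3LYP-D3(BJ)/def2-SVP. In the gas phase the barrier is 15.7 kcal/mol for the 2-fluorophenyl member and 16.9 kcal/mol for the 3-cyanophenyl member, a gap of 1.2 kcal/mol with the 2-fluorophenyl member as the lower. The barriers in a conductor-like polarizable continuum model of acetonitrile are 18.5 kcal/mol for the 2-fluorophenyl member and 19.6 kcal/mol for the 3-cyanophenyl member: the 2-fluorophenyl member has the lower barrier, by 1.1 kcal/mol. From the gas phase to the conductor-like model of acetonitrile the 2-fluorophenyl member's barrier moves by +2.8 kcal/mol and the 3-cyanophenyl member's by +2.7 kcal/mol; taken as the 3-cyanophenyl member's barrier less the 2-fluorophenyl member's, the gap is +1.2 kcal/mol in the gas phase and +1.1 kcal/mol in the conductor-like model of acetonitrile, a move of 0.1 kcal/mol. Over 251 counted pairs, made of 227 reactions of this class, the sizes of the moves have these medians: 2.4 kcal/mol for a barrier, 0.4 kcal/mol for a gap; for eight of ten gaps the move is 0.9 kcal/mol or less; 135 of the pairs have a gap that is called in the gas phase: in the conductor-like model of acetonitrile the order is kept in 110 of these, turned round in none and too close to call in 25; the count takes in this pair too. Turning to a further pair of the class, take the gap in the gas phase as the estimate of the gap in the conductor-like model of acetonitrile, usually to within 0.9 kcal/mol; a single barrier is another matter: its median move, 2.4 kcal/mol, is at least twice the gap's, 0.4 kcal/mol; what is counted is what the change of medium does to a pair's gap, not the error of the continuum model. The gap of this pair moves by 0.1 kcal/mol, which lies within the 0.9 kcal/mol that covers eight cases of ten; the 2-fluorophenyl member has the lower barrier in the gas phase and in the conductor-like model of acetonitrile alike: the order holds.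

How often such an estimate holds was counted on some computed cases of the class; for further cases it may hold less often.

The gas-phase barriers are better taken from ωB97M-V/def2-TZVP, which on the same geometries gives 25.1 kcal/mol for the 2-fluorophenyl member and 25.8 kcal/mol for the 3-cyanophenyl member.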